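The heavy atoms of the bonds that have to be made and broken stand labelled in `CC(C)CC[S@@H+:8][Si-:1](C)C>>CC(C)CC[S:8][SiH:1](C)C`: Si1-H8 forms and S8-H8 breaks. As drawn, from left to right, this step is a shift of a hydrogen from sulfur to silicon in the Lewis adduct of a silylene with a single thiol molecule, the second half of the insertion into the S-H bond, computed in the gas phase. The reactant is a single molecule with a formal positive charge on S8 and a formal negative charge on Si1, and these two atoms are directly bonded. S8 has three bonds: to H8, to Si1 and to the methylene end of a branched five-carbon group. That methylene is joined to a second methylene, which is joined to a carbon bearing two methyl groups. Si1 has three bonds: to S8 and to two methyl groups. In the product, Si1 has four bonds, with Si1-H8 as the new one, and S8 has two, to Si1 and to the methylene carbon. The product carries no formal charge. Reactant and product are isomers. No structure was relaxed in a solvent model: each such model acts on the gas-phase geometries as they are; one level serves throughout, B3LYP-D3(BJ)/def2-SVP, and the energies are electronic; every barrier is taken from the reactant at its lowest located minimum. For this step the calculation gives a barrier of 10.5 kcal/mol in the gas phase and of 14.0 kcal/mol in a conductor-like polarizable continuum model of acetonitrile; the shift with the change of medium is +3.5 kcal/mol. In the class as counted, 141 steps, the median of the shifts is +3.7 kcal/mol, and +2.8 kcal/mol to +4.6 kcal/mol is the span of eight in ten; this step, itself counted, lies within that span. As for a further step of this class, the barrier in the conductor-like model of acetonitrile is estimated as the one in the gas phase plus 3.7 kcal/mol; that estimate has a margin of 0.9 kcal/mol (so far does the span reach from its median); that margin is on the change of medium alone. Carried out on this step, the rule gives 10.5 kcal/mol plus 3.7 kcal/mol, that is 14.2 kcal/mol; computed in the conductor-like model of acetonitrile, the barrier is 14.0 kcal/mol; the gap, 0.2 kcal/mol, lies inside the margin; with nothing added the gap would be 3.5 kcal/mol.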